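What happens between `C#[N+][NH-]` and `C=CC(C)(C)C`, and how high is the barrier of this step?

Let us begin with what stands on the reacting atoms, as drawn. The whole step, with its atoms labelled, is `[CH:3]#[N+:8][NH-:9].CC(C)(C)[CH:7]=[CH2:2]>>CC(C)(C)[C@H:7]1[CH:3]=[N:8][NH:9][CH2:2]1`. As drawn, from left to right, this step is a 1,3-dipolar cycloaddition of a nitrile imine to an alkene.

Take the small molecule, `[CH:3]#[N+:8][NH-:9]`, along its chain of three heavy atoms. C3 at one end bears one hydrogen and nothing else, and it is tied to N8 by a triple bond. N8 carries the formal positive charge and bears no hydrogen. N9 at the other end is bonded to N8, bears one hydrogen and carries the formal negative charge. This partner has no substituent beyond those two hydrogens, and the molecule as a whole is neutral.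

The alkene, `CC(C)(C)[CH:7]=[CH2:2]`, has its double bond between C7 and C2. C7 bears one hydrogen and a tert-butyl group, whose quaternary carbon stands directly on the reacting atom. C2 is a methylene end with two hydrogens and no substituent.

Now pair the atoms. C3 is joined to C7, and the new bond C3-C7 forms. N9 is joined to C2, and the new bond N9-C2 forms. Two bonds form in this way, one between carbons and one between nitrogen and carbon. C3-N8 drops to a double bond, and C7-C2 drops to a single bond. At the saddle point C3, N8, N9, C2 and C7 form a ring of five atoms.

The product, `CC(C)(C)[C@H:7]1[CH:3]=[N:8][NH:9][CH2:2]1`, is a neutral ring of five atoms with both formal charges gone. N9 keeps its hydrogen, and C7, drawn as a stereocentre, carries the tert-butyl group on the ring.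

The geometries come from B3LYP-D3(BJ)/def2-SVP; the barriers, electronic energies in the gas phase, count from the separated molecules.

At M06-2X/def2-TZVP this step's barrier is 10.5 kcal/mol, at ωB97M-V/def2-TZVP 9.2 kcal/mol: a move by -1.3 kcal/mol.

Over 173 steps of the class, computed alike, that change has a median of -1.2 kcal/mol; its middle eight tenths run from -1.7 kcal/mol to -0.7 kcal/mol: this step lies inside that span.

For a next step of this class computed alike: add the class's median to the barrier at M06-2X/def2-TZVP and allow for 0.5 kcal/mol: in eight of ten or more of these steps the sum lay that near the barrier at ωB97M-V/def2-TZVP.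

For this step too the sum came within the allowance: 9.3 kcal/mol, 0.1 kcal/mol from its barrier at ωB97M-V/def2-TZVP; without the median added the miss is 1.3 kcal/mol; this step is one of the 173 steps counted.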